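What exactly changes between the two sides of this step, atom by atom?

Let us begin with the reaction as drawn, and read it patiently from the groups outward: `C1C[C:3](=[O+:8][O-:4])C1.CC(=O)C1([SH:5])CC1>>CC(=O)C1([S:5][C:3]2([O:8][OH:4])CCC2)CC1`.

The step drawn here, read from left to right, is an addition of the S-H bond of a single thiol molecule across a carbonyl oxide, computed in the gas phase.

The carbonyl oxide is built on a four-membered carbon ring. C3 is the ring carbon that carries the oxygen chain, and its two ring neighbours are methylene groups. C3 has a double bond to O8, and O8 is bonded to O4. O8 bears a formal positive charge and O4 a formal negative charge. The thiol is built on a three-membered carbon ring. One carbon of that ring holds an acetyl group and the sulfur atom S5, and S5 carries the hydrogen H5.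

On the product side stands one molecule with no formal charges. The new bond C3-S5 joins the two partners. The S5-H5 bond breaks, and H5 passes from S5 to O4, where the new bond O4-H5 completes a hydroperoxide group on O8. C3-O8 drops to a single bond. C3 now has four single bonds: to its two ring neighbours, to S5 and to O8. S5 links C3 to the ring carbon that holds the acetyl group.

By reaction energy is meant the difference between the separate, relaxed molecules of the two sides; the two levels differ in how the energy is computed, not in the structures: the geometries are those of B3LYP-D3(BJ)/def2-SVP; electronic energies in the gas phase are used throughout.

This step's reaction energy is -50.7 kcal/mol at B3LYP-D3(BJ)/def2-SVP and -44.6 kcal/mol at B3LYP-D3(BJ)/def2-TZVP: a shift of +6.1 kcal/mol.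

For this class (92 counted steps), shifts run from +5.2 kcal/mol to +7.4 kcal/mol in eight cases of ten, with a median of +6.0 kcal/mol; among those counted, this step lies inside that span.

For a further step of this class, add 6.0 kcal/mol to its reaction energy at B3LYP-D3(BJ)/def2-SVP to estimate the one at B3LYP-D3(BJ)/def2-TZVP, allowing 1.4 kcal/mol, as far as that span reaches from the median; the margin tells how well the one level can stand in for the other in this class, not how accurate either is.

Applied to this step, the rule turns -50.7 kcal/mol into -44.7 kcal/mol (plus 6.0 kcal/mol); at B3LYP-D3(BJ)/def2-TZVP the calculation gives -44.6 kcal/mol, a gap of 0.1 kcal/mol, inside the margin; the rule aside, 6.1 kcal/mol separates the value at B3LYP-D3(BJ)/def2-SVP from the value at B3LYP-D3(BJ)/def2-TZVP.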